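`C[C:7]1=[CH:2][CH2:10][C:1](c2ccoc2)=[CH:11][CH2:9]1`

H10-H9 has to form. H10-C10 and C9-H9 have to break. You can read these changes off the reaction: `C[C:7]1=[CH:2][CH2:10][C:1](c2ccoc2)=[CH:11][CH2:9]1>>C[c:7]1[cH:2][cH:10][c:1](-c2ccoc2)[cH:11][cH:9]1.[H][H]`. As drawn, from left to right, this step is a loss of dihydrogen from a cyclohexa-1,4-diene to an arene. What is the reactant? It is a six-membered ring of C7, C2, C10, C1, C11 and C9, with its double bonds at C2-C7 and C11-C1. C10 and C9 are the two ring methylene carbons, opposite each other in the ring, and each bears two hydrogens: H10 is on C10 and H9 is on C9. What else do you find on the ring? C7 carries a methyl group, and C1 carries a furan ring, joined through a carbon with no bond to the furan oxygen. C2 and C11 bear one hydrogen each. What is new in the products? The six-membered ring is now an arene ring, C10 and C9 bear one hydrogen each, and H10 and H9 make up a molecule of dihydrogen. Gas phase, electronic energies, barriers from the reactant at its lowest located minimum; the geometries come from B3LYP-D3(BJ)/def2-SVP. This step's barrier reads 47.4 kcal/mol at B3LYP-D3(BJ)/def2-SVP and 47.8 kcal/mol at B3LYP-D3(BJ)/def2-TZVP, a move by +0.4 kcal/mol. Of its class 100 steps are computed alike: for them that move has a median of +0.4 kcal/mol, and eight of ten lie between +0.2 kcal/mol and +0.6 kcal/mol: this step lies inside that span. For a next step computed alike expect the barrier at B3LYP-D3(BJ)/def2-TZVP within 0.2 kcal/mol of its barrier at B3LYP-D3(BJ)/def2-SVP plus the class's median: it held in eight of ten or more of these steps. Taken as it is, this step's barrier at B3LYP-D3(BJ)/def2-SVP misses the one at B3LYP-D3(BJ)/def2-TZVP by 0.4 kcal/mol; the class's median added gives a sum of 47.8 kcal/mol, 0.0 kcal/mol away: within the allowance. The 100 steps counted do not include this step.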